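In the alkyne `[CH:8]#[C:4]c1cccc([N+](=O)[O-])c1`, C4 carries a benzene ring with a nitro group on it, and C8 is the terminal carbon with its own hydrogen. In the partner `C[S:6][OH:5]`, S6 carries a methyl group and O5, and O5 carries H5. With labels on the reacting atoms, the reaction is `O=[N+]([O-])c1cccc([C:4]#[CH:8])c1.C[S:6][OH:5]>>C[S@:6](/[CH:8]=[CH:4]/c1cccc([N+](=O)[O-])c1)=[O:5]`. Two bonds form, C4-H5 and C8-S6, and O5-H5 breaks; C4-C8, a triple bond in the alkyne, drops to a double bond in the product, and O5-S6 rises from a single to a double bond. As drawn, from left to right, this step is a syn addition of a sulfenic acid to an alkyne over five centres, giving the vinyl sulfoxide. How high does this step climb, and what exactly does that height refer to? Which kind of energy is quoted, and from which zero is it counted?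

Unless something else is named, an energy here is an electronic energy at ωB97M-V/def2-TZVP on geometries from B3LYP-D3(BJ)/def2-SVP in the gas phase, and a barrier is counted from the separated molecules. On that convention the step has a 14.2 kcal/mol barrier in electronic energy above the separated molecules at ωB97M-V/def2-TZVP//B3LYP-D3(BJ)/def2-SVP in the gas phase. With zero-point energy included, the calculation arrives at a 13.1 kcal/mol barrier in electronic energy with zero-point energy above the separated molecules at ωB97M-V/def2-TZVP//B3LYP-D3(BJ)/def2-SVP in the gas phase. The enthalpy correction brings a 12.6 kcal/mol barrier in enthalpy above the separated molecules at ωB97M-V/def2-TZVP//B3LYP-D3(BJ)/def2-SVP in the gas phase. The free energy of activation is the difference in Gibbs energy between the transition state and its starting point, and it is the quantity that enters the rate constant in transition-state theory. For this saddle point the harmonic treatment yields a 24.9 kcal/mol barrier in free energy (harmonic, 1 atm) above the separated molecules at ωB97M-V/def2-TZVP//B3LYP-D3(BJ)/def2-SVP in the gas phase. A second treatment of the low modes gives a 26.1 kcal/mol barrier in free energy (low modes after Grimme, 1 atm) above the separated molecules at ωB97M-V/def2-TZVP//B3LYP-D3(BJ)/def2-SVP in the gas phase. The standard state is the remaining setting, and with it come a 23.0 kcal/mol barrier in free energy (harmonic, 1 M) above the separated molecules at ωB97M-V/def2-TZVP//B3LYP-D3(BJ)/def2-SVP in the gas phase and a 24.2 kcal/mol barrier in free energy (low modes after Grimme, 1 M) above the separated molecules at ωB97M-V/def2-TZVP//B3LYP-D3(BJ)/def2-SVP in the gas phase.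

From where is the barrier counted? The same saddle point carries a 19.6 kcal/mol barrier in electronic energy above the complex of the two partners at ωB97M-V/def2-TZVP//B3LYP-D3(BJ)/def2-SVP in the gas phase. Its counterpart among the free energies is an 18.8 kcal/mol barrier in free energy (harmonic, 1 atm) above the complex of the two partners at ωB97M-V/def2-TZVP//B3LYP-D3(BJ)/def2-SVP in the gas phase. How far apart do the two zeros lie? Counted from the complex of the two partners the barrier in electronic energy at B3LYP-D3(BJ)/def2-SVP in the gas phase is 9.5 kcal/mol higher than counted from the separated molecules. The depth of the complex is no sharp number here: in a double-zeta basis close partners borrow each other's basis functions, and that lowers both the complex and the transition state by a few kcal/mol against the separated molecules.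

Where does the step lead? The step has a reaction energy of -16.9 kcal/mol in electronic energy between the minima at the two ends of the path at B3LYP-D3(BJ)/def2-SVP in the gas phase. The path has a reaction energy of -25.8 kcal/mol in electronic energy between the minima at the two ends of the path at ωB97M-V/def2-TZVP//B3LYP-D3(BJ)/def2-SVP in the gas phase.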